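Bonds to break and make, by atom label, in this step: `CC(=O)N(C)[C@@H]1C[C@@H:1]2[C:8](=O)[O:4][C@H:9]1[CH:3]=[CH:7]2>>O=[C:8]=[O:4].CC(=O)N(C)[C@@H]1C[CH:1]=[CH:7][CH:3]=[CH:9]1`. As drawn, from left to right, this step is a retro-Diels-Alder loss of carbon dioxide from the bicyclic adduct of a 2-pyrone and an alkene. C1-C8 and C9-O4 are the two bonds that break: C1 parts from a carbonyl carbon, C9 from an oxygen. No two atoms that were apart become bonded on the right. C1-C7 rises to a double bond, and so does C3-C9. C7-C3 drops to a single bond. O4-C8 rises to a double bond.

Left side: one molecule, a bridged lactone. Its bridgeheads are C1 and C9, each with one hydrogen, and three bridges of two atoms each run between them. One bridge is C8 and O4, with a carbonyl oxygen on C8 and with O4 on C9. The second is the C7-C3 double bond, C7 on C1 and C3 on C9. The third is a methylene on C1 and a methine on C9. That methine carries an amide nitrogen, which bears a methyl group and an acetyl group.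

Right side: two molecules. One is carbon dioxide, built from C8, O4 and the carbonyl oxygen. The other is a cyclohexadiene with C1, C7, C3 and C9 as its four alkene carbons and the amide nitrogen on its ring methine.

Each reaction energy is taken between the separate, relaxed molecules of the two sides; the comparison is of electronic energies in the gas phase; both levels are run on one set of geometries, from B3LYP-D3(BJ)/def2-SVP. The reaction energy of this step is -10.0 kcal/mol at B3LYP/def2-SVP, -4.4 kcal/mol at B3LYP-D3(BJ)/def2-SVP: the reaction energy shifts by +5.6 kcal/mol. Over 384 counted steps of this class, the shift has its median at +6.2 kcal/mol; +5.5 kcal/mol to +7.2 kcal/mol holds eight of ten; this step is among those counted and lies inside that span. Given a further step of the class, add 6.2 kcal/mol to the value at B3LYP/def2-SVP, and the result estimates that step's reaction energy at B3LYP-D3(BJ)/def2-SVP, with a margin of 1.0 kcal/mol (how far that span reaches from its median); that margin is on the change of level alone. On this step: -10.0 kcal/mol plus 6.2 kcal/mol gives -3.8 kcal/mol; the calculation at B3LYP-D3(BJ)/def2-SVP has -4.4 kcal/mol; the two values lie 0.6 kcal/mol apart, inside the margin.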